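`C[CH2:8][OH:9].Fc1cc(F)cc([C:7](C(F)F)=[O:6])c1>>C[CH:8]=[O:9].Fc1cc(F)cc([C@H:7](C(F)F)[OH:6])c1`

`C[CH2:8][OH:9].COc1ccccc1[C:7](C(F)F)=[O:6]>>C[CH:8]=[O:9].COc1ccccc1[C@H:7](C(F)F)[OH:6]`

Each of the two reactions drawn here, read from left to right, is an uncatalysed transfer of two hydrogens from an alcohol to a carbonyl group.

What stays the same in both: one molecule is ethanol, `C[CH2:8][OH:9]`, and the other is a ketone whose carbonyl carbon C7 holds O6 by a double bond and carries a difluoromethyl group. In ethanol, C8 is the carbon bearing the oxygen O9; C8 holds H8, and O9 holds H9. The labels mean the same in both reactions. H8-C7 forms and H8-C8 breaks, so H8 ends on the ketone's carbon. H9-O6 forms and O9-H9 breaks, so H9 ends on the ketone's oxygen. C8-O9 rises to a double bond and C7-O6 drops to a single bond.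

The one change is the aryl ring bonded directly to C7, an atom that gains a bond. In the 3,5-difluorophenyl member, `[O:6]=[C:7](c1cc(F)cc(F)c1)C(F)F`, the ring has fluorines on the two positions meta to the ring carbon bound to C7. In the 2-methoxyphenyl member, `COc1ccccc1[C:7](=[O:6])C(F)F`, it has a methoxy group on the ring carbon right next to the one bound to C7. These ring substituents lie further off from the reacting atoms.

Products: acetaldehyde, `C[CH:8]=[O:9]`, in both, with C8 and O9 as its carbonyl group, plus a secondary alcohol, `[OH:6][C@H:7](c1cc(F)cc(F)c1)C(F)F` in the 3,5-difluorophenyl member and `COc1ccccc1[C@@H:7]([OH:6])C(F)F` in the 2-methoxyphenyl member. In each alcohol, C7 carries the former H8, O6 with the former H9, the difluoromethyl group and the aryl ring.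

The barriers are given in electronic energy, in the gas phase; each structure is the one optimised at B3LYP-D3(BJ)/def2-SVP, whatever the level of its energy; which barrier is the lower is said only for gaps over 1.0 kcal/mol; both members' barriers are counted from the separated molecules.

At B3LYP/def2-SVP, the 3,5-difluorophenyl member has a barrier of 23.7 kcal/mol and the 2-methoxyphenyl member one of 23.1 kcal/mol; the gap, 0.6 kcal/mol, is too close to call.

The 3,5-difluorophenyl member comes to a barrier of 17.3 kcal/mol at B3LYP-D3(BJ)/def2-SVP, the 2-methoxyphenyl member to one of 15.9 kcal/mol: the 2-methoxyphenyl member has the lower barrier, by 1.4 kcal/mol.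

With the change of level the 3,5-difluorophenyl member's barrier moves by -6.4 kcal/mol and the 2-methoxyphenyl member's by -7.2 kcal/mol: the gap (the 2-methoxyphenyl member's barrier less the 3,5-difluorophenyl member's) goes from -0.6 kcal/mol to -1.4 kcal/mol and so moves by 0.8 kcal/mol.

Among 271 counted pairs that 267 reactions of the class form, 5.4 kcal/mol is the median size of a barrier's move and 0.6 kcal/mol that of a gap's; eight of ten gaps move by 1.1 kcal/mol or less; where the gap is called at B3LYP/def2-SVP, in 164 pairs, the order holds at B3LYP-D3(BJ)/def2-SVP in 131, turns in none and is too close to call in 33; the class's count takes in this pair too.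

Where a further pair of the class comes in, the gap at B3LYP/def2-SVP stands for the gap at B3LYP-D3(BJ)/def2-SVP, give or take 1.1 kcal/mol in eight cases of ten; a single barrier is another matter: its median move, 5.4 kcal/mol, is at least twice the gap's, 0.6 kcal/mol; the 1.1 kcal/mol comes from the spread of the gaps' moves and says nothing of the error of either level.

This pair's gap moves by 0.8 kcal/mol, within the allowance of 1.1 kcal/mol; too close to call at B3LYP/def2-SVP, the pair's order is called at B3LYP-D3(BJ)/def2-SVP: the 2-methoxyphenyl member has the lower barrier.

How often such an estimate holds was counted on some computed cases of the class; for further cases it may hold less often.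

With the geometries unchanged, a better level, ωB97M-V/def2-TZVP, gives barriers of 26.2 kcal/mol for the 3,5-difluorophenyl member and 24.6 kcal/mol for the 2-methoxyphenyl member.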